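`C[C:7](N)([OH:4])[CH:6](O)[CH:5]=[O:1]`

O1-H4 has to form, O4-H4 has to break and C7-C6 has to break in this reaction: `C[C:7](N)([OH:4])[CH:6](O)[CH:5]=[O:1]>>C[C:7](N)=[O:4].O/[CH:6]=[CH:5]\[OH:1]`. A class here gathers steps in which the same bonds change; in this step a hydrogen-oxygen bond forms, a carbon-carbon bond breaks, a hydrogen-oxygen bond breaks, a carbon-carbon single bond becomes a double bond, a carbon-oxygen single bond becomes a double bond and a carbon-oxygen double bond becomes a single bond; its fellow members are steps that start from one molecule, from two public data sets, recomputed here. The sorting looks at the changing bonds and at which of them share an atom, at nothing beyond in the molecule; the members hold up to 10 non-hydrogen atoms.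

The starting material, `C[C:7](N)([OH:4])[CH:6](O)[CH:5]=[O:1]`, is one open chain of four carbons. C7 carries a methyl group, an amino group and a hydroxyl group made up of O4 and H4, and it is bonded to C6. C6 carries one hydrogen and a hydroxyl group of its own, and it links C7 to C5. C5 is an aldehyde carbon: it carries one hydrogen and is double-bonded to O1. The hydrogen H4 starts on O4 and ends on O1. At the saddle point the six reacting atoms H4, O4, C7, C6, C5 and O1 form a ring. C7-C6 breaks and the chain parts into two molecules. On one side C7-O4 rises to a double bond, which gives acetamide, `C[C:7](N)=[O:4]`. On the other side C6-C5 rises to a double bond and C5-O1 drops to a single bond, which gives the enediol `O/[CH:6]=[CH:5]\[OH:1]`, where O1 now bears the former H4 and the two hydroxyl groups are drawn cis across the new double bond.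

Geometries from B3LYP-D3(BJ)/def2-SVP; on them electronic energies in the gas phase, barriers from the minimum at the reactant end of the path. Between M06-2X/def2-TZVP and ωB97M-V/def2-TZVP this step's barrier moves by +1.8 kcal/mol: from 25.1 kcal/mol to 26.9 kcal/mol. Its class, 36 steps computed alike, has a median of +1.7 kcal/mol for that change, with eight of ten from +0.9 kcal/mol to +2.2 kcal/mol: this step lies inside that span. What carries over to a next step computed alike is the barrier at M06-2X/def2-TZVP plus the class's median, with an allowance of 0.8 kcal/mol, as an estimate of the barrier at ωB97M-V/def2-TZVP: the sum lay that near in eight of ten or more of the steps counted. If nothing is added, this step's barrier at M06-2X/def2-TZVP is 1.8 kcal/mol off the one at ωB97M-V/def2-TZVP; once the median is added the distance is 0.1 kcal/mol (the sum: 26.8 kcal/mol): within the allowance. The 36 steps counted include this step.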